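Look at what sits on the reacting atoms of `N/[CH:4]=[CH:5]/[CH:3]=[C:8](O)O>>N[CH:4]1[C:8](O)(O)[CH:3]=[CH:5]1`: you find an amino group on C4 and two hydroxyl groups on C8. This step is classed by the bonds that change in it: a carbon-carbon bond forms, a carbon-carbon single bond becomes a double bond and two carbon-carbon double bonds become single bonds; the other members are steps that start from one molecule, taken from a public data set and computed anew, that share this pattern. Membership goes by the changing bonds and by which of them share an atom, not by what else the molecule bears; the largest member has 10 non-hydrogen atoms.

What is the reactant, then? It is an open chain of four carbons running C4, C5, C3, C8, with a double bond at each end, C4-C5 and C8-C3, and the single bond C3-C5 in the middle. C4, C5 and C3 carry one hydrogen each, and C8 carries none. Which atoms have to meet? The two ends of the chain, C4 and C8, the carbons that bear the amino and hydroxyl groups: C8-C4 forms. And what becomes of the double bonds? C8-C3 drops to a single bond, C4-C5 drops to a single bond, and C3-C5 rises to a double bond. At the saddle point the reacting atoms form a ring of four atoms. The product, `N[CH:4]1[CH:5]=[CH:3][C:8]1(O)O`, is a carbon ring of four members with one double bond, C3-C5. In this ring C4 bears the amino group and a hydrogen, C8 bears both hydroxyl groups, and C3 and C5 bear one hydrogen each.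

Counted from the minimum at the reactant end of the path: electronic energies, gas phase, geometries from B3LYP-D3(BJ)/def2-SVP throughout. Between B3LYP-D3(BJ)/def2-SVP and ωB97M-V/def2-TZVP this step's barrier moves by -0.2 kcal/mol: from 40.3 kcal/mol to 40.1 kcal/mol. That move has a median of +1.2 kcal/mol in its class (388 steps computed alike) and runs from -0.1 kcal/mol to +2.5 kcal/mol in eight of ten: this step lies under the lower end of that span. Here the allowance outweighs the class's median move, +1.2 kcal/mol; for a next step computed alike expect the barrier at ωB97M-V/def2-TZVP within 1.3 kcal/mol of its barrier at B3LYP-D3(BJ)/def2-SVP plus the class's median: the sum lay that near in eight of ten or more of the steps counted. With nothing added this step's barriers at B3LYP-D3(BJ)/def2-SVP and at ωB97M-V/def2-TZVP lie 0.2 kcal/mol apart; with the median added the sum reads 41.5 kcal/mol and misses by 1.4 kcal/mol: outside the allowance; for this one step adding the median widens the miss. This step is itself among the 388 steps counted.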